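`COC[C:2](=[CH2:5])[CH2:4][O:7][C:3](SC)=[S:6]>>COC[C:2]([CH2:5][S:6][C:3](SC)=[O:7])=[CH2:4]`

`CS[C:3]([O:7][CH2:4][C:2](c1ccncc1)=[CH2:5])=[S:6]>>CS[C:3](=[O:7])[S:6][CH2:5][C:2](c1ccncc1)=[CH2:4]`

Read from left to right, both reactions drawn here are of one class: each is a [3,3] rearrangement of an O-allylic thiono compound to the S-allylic thiolo compound, drawn as one step.

The methoxymethyl member and the 4-pyridyl member share one reacting core. In each reactant, C3 bears a methylthio group, a double bond to S6 and a single bond to O7; O7 is joined to the methylene carbon C4, C4 to C2, and C2 by a double bond to the terminal methylene carbon C5. The six atoms S6, C3, O7, C4, C2 and C5 stand in one chain, with S6 and C5 at its ends. In both reactions one bond forms, S6-C5, and one bond breaks, O7-C4. Along the chain, C3-O7 rises to a double bond and S6-C3 drops to a single bond, while C4-C2 rises to a double bond and C2-C5 drops to a single bond. The one group that is changed sits on C2, which is next to C4 and C5, the carbons at which the bonds break and form; C2 itself belongs to neither S6-C5 nor O7-C4. In the methoxymethyl member that group is attached through its methylene carbon, which carries the methoxy oxygen; in the 4-pyridyl member it is a ring of five carbons and one nitrogen, attached through the ring carbon opposite the nitrogen. In each product, C3 bears the methylthio group, a double bond to O7 and a single bond to S6; S6 is joined to C5, and C2 keeps its group and carries the terminal methylene carbon C4 by a double bond.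

Either member's barrier starts from the reactant at its lowest located minimum; no lower barrier is named where the two lie within 1.0 kcal/mol; electronic energy and the level B3LYP-D3(BJ)/def2-SVP apply to every barrier here; the energies in both media rest on the geometries optimised in the gas phase. In the gas phase, the methoxymethyl member has a barrier of 26.2 kcal/mol and the 4-pyridyl member one of 24.8 kcal/mol: the two lie 1.4 kcal/mol apart, and the 4-pyridyl member has the lower barrier. The barriers in a conductor-like polarizable continuum model of toluene are 25.0 kcal/mol for the methoxymethyl member and 24.0 kcal/mol for the 4-pyridyl member, a gap of 1.0 kcal/mol: too close to call. With the change of medium the methoxymethyl member's barrier moves by -1.2 kcal/mol and the 4-pyridyl member's by -0.8 kcal/mol; taken as the 4-pyridyl member's barrier less the methoxymethyl member's, the gap is -1.4 kcal/mol in the gas phase and -1.0 kcal/mol in the conductor-like model of toluene, a move of 0.4 kcal/mol. Taking the counted pairs of the class together, 143 pairs of 121 reactions, 0.9 kcal/mol is the median size of a barrier's move and 0.3 kcal/mol that of a gap's; eight of ten gaps move by 0.7 kcal/mol or less; of the 79 pairs whose gap is called in the gas phase, the order in the conductor-like model of toluene is the same in 72, the reverse in none and too close to call in 7; the count takes in this pair too. As for a further pair of this class, what the gap is in the gas phase serves as the estimate in the conductor-like model of toluene, and eight of ten stay within 0.7 kcal/mol of that; the barriers themselves move at least twice as far: 0.9 kcal/mol in the median against 0.3 kcal/mol; these numbers leave aside how near the continuum model comes to the truth. Here the gap moves by 0.4 kcal/mol, which is within the allowance of 0.7 kcal/mol; the order of the two is called in the gas phase and too close to call in the conductor-like model of toluene.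

How often such an estimate holds was counted on some computed cases of the class; for further cases it may hold less often.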